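Every bond stays in place through this step, and each amide keeps its carbonyl oxygen, its nitrogen and both groups on that nitrogen; the drawing at the start serves for the end as well. In each the step is a rotation around the bond from carbon to nitrogen of a tertiary amide. Everything numeric in this note comes from one calculation on each compound. OrbMol v2 (a neural network potential) provided geometries and energies. Here are the compounds, with what hangs on each axis.

First look at `[CH2:3]([N:4]([CH3:5])[C:2]([c:7]1nc(nc(O)c1O)-c1ncccc1)=[O:6])[CH:1]1CCCCC1`, molecule A. Its carbonyl carbon C2 sits on C7, a carbon of a pyrimidine ring. The ring carbon next to C7 carries a hydroxy group, the one beyond it carries another, and a pyridine ring hangs from the carbon between the ring nitrogens. On the other side of the axis, N4 holds methyl C5 and methylene C3, and C3 leads on to C1, a member of a cyclohexane ring. C5 and C3 of molecule A trade places: C5 is on the side of O6 in the first minimum, C3 in the second minimum.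

Next comes `N([C@H](CC(O)=O)c1ccccc1)[C:8]([CH2:11][N:10]([C:13](=[O:14])[c:12]1cc2cc(ccc2[nH]1)/C(N)=N/[H])[CH3:9])=O`, molecule B. Here carbonyl carbon C13 sits on C12 of an indole, the ring carbon beside the indole nitrogen, and the benzene part of the indole carries an amidine. N10 holds methyl C9 and methylene C11, and C11 runs on to C8, the carbonyl carbon of a further amide whose nitrogen leads to a carbon bearing a phenyl ring and a side chain ending in a carboxylic acid. The side of O14 of molecule B is held by C11 in the first minimum and by C9 in the second minimum.

Last is `c1c2[C@@H](N(C=Nc2cc(Cl)c1-c1cc(O)ccc1)c1cc(cc(c1)C)C)[C:18]([N:19]([CH2:16][C@@H](N)CC)[CH3:15])=[O:17]`, molecule C. Carbonyl carbon C18 sits on a saturated ring carbon of a dihydroquinazoline, and the ring nitrogen beside that carbon carries a phenyl ring with methyl groups. The fused benzene ring bears a chlorine and a hydroxyphenyl group. N19 holds methyl C15 and methylene C16, and C16 leads to a carbon bearing an amino group and an ethyl group. The side of O17 of molecule C is held by C15 in the first minimum and by C16 in the second minimum.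

How do the barriers rank across the set, and which amide turns at the least cost? Barriers start from the starting form, in gas-phase electronic energy. The first entry is a 23.5 kcal/mol barrier for molecule A. A single starting conformer stands behind each barrier. The end of molecule A lies 2.6 kcal/mol above the start. At the saddle point C2-N4 of molecule A comes to 1.41 Å; it is 1.34 Å in the first minimum and 1.34 Å in the second minimum. C3-C1 of molecule A turns as well on the way, and the group joined through C2-C7 of molecule A turns as well.

The next entry is a saddle point 13.2 kcal/mol above the start for molecule B. The second minimum of molecule B sits 3.4 kcal/mol above the first. In the first minimum C13-N10 of molecule B is 1.36 Å, at the saddle point 1.44 Å, in the second minimum 1.38 Å. C11-C8 of molecule B turns as well on the way, and a turn about C13-C12 of molecule B comes with the motion. OrbMol v2 approximates ωB97M-V with def2-TZVPD.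

The last entry is a barrier of 18.3 kcal/mol for molecule C. The end of molecule C lies at 0.6 kcal/mol against the start, which counts as level. C18-N19 of molecule C is 1.35 Å in the first minimum, 1.42 Å in the transition structure and 1.35 Å in the second minimum. A single saddle point was computed per molecule, and others may exist. Set side by side, these entries answer the question above. From the lowest barrier to the highest the order is molecule B, molecule C, molecule A. Each compound carries its own ring system on the carbonyl carbon and its own chain on the nitrogen. These are different molecules, so a gap in barrier need not come from the axis alone.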